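Let us put the reactant on the board, `[H]/N=[C:7](/[N:6](C)[C:5]#C)[N:4](C)C`, and read off what sits where. C7 is the central carbon. It carries an imine nitrogen with one hydrogen, the dimethylamino nitrogen N4, and the nitrogen N6. N6 bears a methyl group and the ethynyl group, whose inner carbon is C5. The products are `C[N:6]=[C:7]=N` and `C#[C:5][N:4](C)C`. So the ethynyl group changes its nitrogen: N4-C5 forms, N6-C5 breaks, and N4-C7 breaks. What is left of the core is a cumulated chain through C7. The reacting atoms N4, C7, N6 and C5 close a ring of four atoms at the transition state.

What would one expect from the drawing alone? The forecaster reasoned that a four-centre arrangement should be expensive. It reasoned that N4 would have to twist out of conjugation with C7 to reach C5, and that this should add to the cost. The forecaster judged the driving force to be limited, so it expected a transition state near the middle of the path. On the sequence, the forecaster mistook the lone pair on N4 for the best nucleophile present (in a guanidine the imine nitrogen is more nucleophilic), and so reasoned that the new bond to C5 should begin ahead of the loss of N4 from C7. The forecaster pictured bond formation followed by cleavage, which it expected to show as two stages through one transition state.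

Now we walk the path. A word on conventions as we start: what follows is electronic energy at B3LYP-D3(BJ)/def2-SVP in the gas phase wherever nothing else is named, with each barrier counted from the minimum at the reactant end of the path. And for the bonds, the bond orders are of Wiberg's kind, in the IAO basis.

We stop in the middle of the stretch and look at all three bonds around the ring. In the calculation, 50% into the stretch of the path in which the bonds change, the electronic energy at B3LYP-D3(BJ)/def2-SVP in the gas phase stands at 54.3 kcal/mol above the minimum at the reactant end of the path; N4-C5 is 1.51 Å long (bond order 0.82), N6-C5 is 1.72 Å long (0.65), N4-C7 is 1.52 Å long (0.81).

Where does the top of the hill come? The transition state comes at 63% of the stretch of the path in which the bonds change. The climb to that point is a barrier in electronic energy above the minimum at the reactant end of the path at B3LYP-D3(BJ)/def2-SVP in the gas phase that comes to 58.5 kcal/mol. A single-point check on the same geometries yields a barrier in electronic energy above the minimum at the reactant end of the path at ωB97M-V/def2-TZVP//B3LYP-D3(BJ)/def2-SVP in the gas phase that comes to 58.4 kcal/mol. On the height of the hill, the blind forecast of 38.0 kcal/mol for the barrier in electronic energy above the minimum at the reactant end of the path at B3LYP-D3(BJ)/def2-SVP in the gas phase came out 20.5 kcal/mol too low. As for where the saddle point sits, the blind forecast that the transition state would be central does not hold: judged by how far the bond changes have come, the transition state is late.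

Do the three bonds change one after the other? We take them in turn: N4-C5 is half changed at 31% of the stretch of the path in which the bonds change, and N6-C5 is half changed at 53% of that stretch. For the remaining bond, N4-C7 is half changed at 73% of that stretch. Turning to the sequence: the blind forecast that N4-C5 would change before N4-C7 along the path holds: along the path N4-C7 lags behind N4-C5. Between the two breaking bonds, along the path N6-C5 changes before N4-C7. The blind forecast that the path would run in two stages does not hold: the path has a single stage.

What remains is the product end, where we look at how the two fragments stand to each other and at what the ynamine nitrogen has made of its new bond. At that end, 100% into the stretch of the path in which the bonds change, the electronic energy at B3LYP-D3(BJ)/def2-SVP in the gas phase stands at 39.7 kcal/mol above the minimum at the reactant end of the path; N4-C5 is 1.35 Å long (bond order 1.14), N6-C5 is 2.71 Å long (0.01), N4-C7 is 2.27 Å long (0.11).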